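`CC(=O)[C:9]#[N+:4][O-:3].c1cncc([C:5]#[CH:6])c1`

Note to self, the groups at the reacting atoms as drawn: an acetyl group on C9, a pyridine ring on C5, one hydrogen on C6, and N4 as the only neighbour of O3: `CC(=O)[C:9]#[N+:4][O-:3].c1cncc([C:5]#[CH:6])c1>>CC(=O)[c:9]1[n:4][o:3][cH:6][c:5]1-c1cccnc1`. The step drawn here, read from left to right, is a 1,3-dipolar cycloaddition of a nitrile oxide to an alkyne.

On the left stands the nitrile oxide: C9 is triple-bonded to N4, N4 carries the formal plus charge, O3 carries the formal minus charge, and the carbonyl carbon of the acetyl group is bonded directly to C9. Its partner is a terminal alkyne, with C5 triple-bonded to C6. The pyridine ring is joined to C5 through a ring carbon separated from the ring nitrogen by one further carbon.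

On the right stands one molecule with no formal charges, an isoxazole: a five-membered ring whose oxygen and nitrogen are bonded to each other. Two bonds are new, C9-C5 and O3-C6. No atom leaves either partner, and what is gone is one link of each triple bond: C9-N4 is drawn as a double bond in the ring, and so is C5-C6. The substituted ring carbons C9 and C5 are neighbours, and C6, with its hydrogen, stands between C5 and O3.

The geometries come from B3LYP-D3(BJ)/def2-SVP and stay the same at both levels; electronic energies in the gas phase are used throughout; by reaction energy is meant the difference between the separate, relaxed molecules of the two sides. At B3LYP/def2-SVP this step's reaction energy is -74.4 kcal/mol; at B3LYP-D3(BJ)/def2-SVP it is -81.5 kcal/mol, a shift of -7.1 kcal/mol. Over 231 counted steps of this class, the shift has a median of -7.0 kcal/mol, eight of ten from -8.5 kcal/mol to -5.4 kcal/mol; among those counted, this step lies inside that span. For a further step in this class, the reaction energy at B3LYP-D3(BJ)/def2-SVP is estimated as the one at B3LYP/def2-SVP less 7.0 kcal/mol; 1.6 kcal/mol is the margin, as far as that span reaches from the median; the margin is on the shift between the two levels alone, not on how accurate either level is. Applied to this step, the rule turns -74.4 kcal/mol into -81.4 kcal/mol (less 7.0 kcal/mol); at B3LYP-D3(BJ)/def2-SVP the calculation gives -81.5 kcal/mol; the two values lie 0.1 kcal/mol apart, inside the margin.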